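`[N-:9]=[N+:7]=[O:6].C[C:1]#[C:2]c1cccc(F)c1`

The ring of atoms in which the bonds change runs through O6, N7, N9, C1 and C2, five atoms in all, and the step is drawn as `[N-:9]=[N+:7]=[O:6].C[C:1]#[C:2]c1cccc(F)c1>>C[c:1]1[n:9][n:7][o:6][c:2]1-c1cccc(F)c1`. As drawn, from left to right, this step is a 1,3-dipolar cycloaddition of nitrous oxide to an alkyne. On the left stand two separate molecules. Nitrous oxide, `[N-:9]=[N+:7]=[O:6]`, is an open chain of three atoms, with O6 at one end, N9 at the other and N7 between them; N7 carries a formal positive charge and N9 a formal negative charge. The alkyne, `C[C:1]#[C:2]c1cccc(F)c1`, holds a triple bond between C1 and C2. A methyl group sits on C1, and C2 carries a phenyl ring with a fluorine atom meta to the bond to C2. On the right stands a single neutral molecule, `C[c:1]1[n:9][n:7][o:6][c:2]1-c1cccc(F)c1`. Two bonds are new there: O6-C2, which joins the oxygen end of the chain to the aryl-bearing carbon, and N9-C1, which joins the terminal nitrogen to the methyl-bearing carbon. O6-N7 drops to a single bond. C2-C1, a triple bond in the alkyne, is a ring bond in the product. The formal charges on N7 and N9 are absent from the product. Throughout this class two molecules become one; a single level serves throughout, B3LYP-D3(BJ)/def2-SVP in the gas phase, for geometries and harmonic frequencies too; a reaction energy here is the product side's energy less the reactant side's, taken between the separate, relaxed molecules of the two sides. This step's reaction energy: -43.6 kcal/mol in electronic energy, -40.1 kcal/mol with zero-point energy; the correction is +3.5 kcal/mol. Every vibration keeps some energy even at absolute zero, its zero-point energy; two molecules end as one, so free motion has turned into further vibrations, and the product side holds more zero-point energy. Whatever the class, over 22,029 computed steps in which two molecules become one, the largest with 28 non-hydrogen atoms, the correction has a median of +4.5 kcal/mol, and four in five lie between +3.4 kcal/mol and +5.6 kcal/mol; where no class is known, add 4.5 kcal/mol to the electronic reaction energy and keep a margin of 1.1 kcal/mol. That margin comes from the classes counted, most of them cycloadditions, and holds less often outside them. +3.5 kcal/mol is the median correction of 56 counted steps of this one class; four in five of them lie from +3.2 kcal/mol to +3.9 kcal/mol; this step's own correction lies inside that range. Knowing the class sharpens the estimate: add 3.5 kcal/mol to the electronic reaction energy of a further step to reach the one with zero-point energy, margin 0.4 kcal/mol (how far that range reaches from its median); it is the correction's spread that the margin measures: how accurate the reaction energy is at this level is another matter. For this step the count of molecules alone leads to -39.1 kcal/mol, the calculation to -40.1 kcal/mol: a gap of 1.0 kcal/mol, inside the count's margin of 1.1 kcal/mol. The class's rule on this step: -43.6 kcal/mol plus 3.5 kcal/mol gives -40.1 kcal/mol, which is the computed value to the tenth; here the class's rule comes nearer.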